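`COC(OC)[C:7]#[N+:4][N-:1][C:9]1=[C:2]([CH3:5])CCC1`

Start with the groups at the reacting atoms, as you can read them from the drawing. On the nitrile carbon C7 sits a carbon bearing two methoxy groups and one hydrogen, and on the ring carbon C2 sits a methyl group, with C5 as its carbon and H5 as the hydrogen to watch. The step as drawn is `COC(OC)[C:7]#[N+:4][N-:1][C:9]1=[C:2]([CH3:5])CCC1>>COC(OC)/[CH:7]=[N:4]/[N:1]=[C:9]1/CCC[C:2]1=[CH2:5]`. As drawn, from left to right, this step is a [1,6] shift of hydrogen from a methyl group, cis to the dipole on the far carbon of the vinyl group, to the nitrile carbon of an N-vinyl nitrile imine, giving an azine. This shift is one of two rival steps of this nitrile imine, and this calculation does not show it to beat the other, ring closure to a 4H-pyrazole.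

What surrounds those atoms in the reactant? C7 is triply bonded to N4, N4 carries the positive formal charge, and N1 carries the negative one. N1 is bonded to C9, and C9 is doubly bonded to C2 inside a five-membered carbocycle. Which bonds change? H5 passes from C5 to C7: H5-C5 breaks and H5-C7 forms. C5-C2 rises to a double bond, and C5 is then a methylene end on the ring. C2-C9 drops to a single bond, C9-N1 rises to a double bond, and N4-C7 drops to a double bond. And the product? As drawn, it carries no formal charges.

The zero of every barrier is the reactant at its lowest located minimum; all barriers rest on electronic energies from B3LYP-D3(BJ)/def2-SVP; the structures are the gas-phase ones throughout, and a solvent model is laid on them in single-point calculations. This step has a barrier of 22.2 kcal/mol in the gas phase and one of 20.4 kcal/mol in a conductor-like polarizable continuum model of acetonitrile, a shift of -1.8 kcal/mol with the change of medium. In the class as counted, 99 steps, the shift of the barrier has -0.7 kcal/mol as its median and -1.1 kcal/mol to -0.3 kcal/mol as the span of eight in ten; this step, itself counted, lies below that span. Should a further step of the class come up, the barrier in the gas phase less 0.7 kcal/mol serves as the estimate of the one in the conductor-like model of acetonitrile; the margin on that is 0.4 kcal/mol, the span's greatest distance from the median; the margin takes up the spread of the shift: how near a continuum model comes to a real solvent is another matter; at 0.4 kcal/mol the margin is over half of the median's 0.7 kcal/mol: the rule says which way the barrier shifts rather than how far. With this step's own numbers the rule reads 22.2 kcal/mol less 0.7 kcal/mol, or 21.5 kcal/mol, and the calculation in the conductor-like model of acetonitrile has 20.4 kcal/mol, so that 1.1 kcal/mol lies between the two, outside the margin; with nothing taken off the gap would be 1.8 kcal/mol.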